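`CC(=O)O/[CH:4]=[CH:5]/[CH:8]=[CH2:1].O=C[C:6](F)=[CH2:7]`

Reading the drawing: C4 carries an acetoxy group and C1 is the bare methylene end of the diene chain, while C6 carries a fluorine and a formyl group and C7 is a bare methylene end. The step as drawn is `CC(=O)O/[CH:4]=[CH:5]/[CH:8]=[CH2:1].O=C[C:6](F)=[CH2:7]>>CC(=O)O[C@@H:4]1[CH:5]=[CH:8][CH2:1][C@:6](F)(C=O)[CH2:7]1`. The step drawn here, read from left to right, is a Diels-Alder reaction. Two bonds form, C1-C6 and C4-C7, and they close a six-membered ring in the product. C8-C5 rises to a double bond, and C1-C8, C5-C4 and C6-C7 each drop to a single bond. The transition state on this path is endo, with the formyl carbonyl s-cis to the C6-C7 double bond and the reacting atoms in a ring of six.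

The forecaster reasoned that the oxygen on the diene and the aldehyde on the alkene would make a donor-acceptor match. It expected that match to lower the barrier. The forecaster expected the fluorine on C6 and the new quaternary centre to raise it over the simplest parent case. It expected the reaction to release energy, though somewhat less than an unsubstituted case would, because of the quaternary centre.

Now the energies: unless something else is named, barriers are counted from the separated molecules and given in electronic energy, in the gas phase, at ωB97M-V/def2-TZVP//B3LYP-D3(BJ)/def2-SVP. For this saddle point the calculation gives a barrier of 16.3 kcal/mol at ωB97M-V/def2-TZVP//B3LYP-D3(BJ)/def2-SVP in the gas phase, in electronic energy, above the separated molecules. The blind forecast of 17.0 kcal/mol for the barrier in electronic energy above the separated molecules at ωB97M-V/def2-TZVP//B3LYP-D3(BJ)/def2-SVP in the gas phase lies 0.7 kcal/mol over the calculated value and counts as a hit.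

Next on the ladder of energy kinds comes a barrier of 18.0 kcal/mol at ωB97M-V/def2-TZVP//B3LYP-D3(BJ)/def2-SVP in the gas phase, in electronic energy with zero-point energy, above the separated molecules. Enthalpy brings a barrier of 17.2 kcal/mol at ωB97M-V/def2-TZVP//B3LYP-D3(BJ)/def2-SVP in the gas phase, in enthalpy, above the separated molecules. The free energy of activation is the gap in Gibbs free energy between the transition state and the reactants, the quantity that enters a rate expression. The first number of that kind is a barrier of 31.6 kcal/mol at ωB97M-V/def2-TZVP//B3LYP-D3(BJ)/def2-SVP in the gas phase, in free energy (harmonic, 1 atm), above the separated molecules. Handling the low modes differently gives a barrier of 32.2 kcal/mol at ωB97M-V/def2-TZVP//B3LYP-D3(BJ)/def2-SVP in the gas phase, in free energy (low modes after Grimme, 1 atm), above the separated molecules. A change of standard state on the harmonic route ends at a barrier of 29.7 kcal/mol at ωB97M-V/def2-TZVP//B3LYP-D3(BJ)/def2-SVP in the gas phase, in free energy (harmonic, 1 M), above the separated molecules. The same change on the Grimme route ends at a barrier of 30.3 kcal/mol at ωB97M-V/def2-TZVP//B3LYP-D3(BJ)/def2-SVP in the gas phase, in free energy (low modes after Grimme, 1 M), above the separated molecules.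

Now the same geometries at other levels: the barrier in electronic energy above the separated molecules in the gas phase, always with the saddle point and the minima on both sides as optimised at B3LYP-D3(BJ)/def2-SVP, comes to 9.3 kcal/mol at B3LYP-D3(BJ)/def2-SVP, 18.7 kcal/mol at B3LYP/6-31G(d), 13.3 kcal/mol at M06-2X/6-311+G(d,p), 13.6 kcal/mol at ωB97X-D/def2-SVP and 16.3 kcal/mol at ωB97M-V/def2-TZVP. Taking each against the level of the geometry, from B3LYP-D3(BJ)/def2-SVP to B3LYP/6-31G(d)//B3LYP-D3(BJ)/def2-SVP the barrier, counted from the separated molecules, rises by 9.4 kcal/mol; both barriers are in electronic energy in the gas phase. Likewise, from B3LYP-D3(BJ)/def2-SVP to M06-2X/6-311+G(d,p)//B3LYP-D3(BJ)/def2-SVP the barrier, counted from the separated molecules, rises by 4.0 kcal/mol; both barriers are in electronic energy in the gas phase. And from B3LYP-D3(BJ)/def2-SVP to ωB97X-D/def2-SVP//B3LYP-D3(BJ)/def2-SVP the barrier, counted from the separated molecules, rises by 4.3 kcal/mol; both barriers are in electronic energy in the gas phase.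

That leaves where the step leads. The step has a -49.0 kcal/mol reaction energy at ωB97M-V/def2-TZVP//B3LYP-D3(BJ)/def2-SVP in the gas phase, in electronic energy, between the separate, relaxed molecules of the two sides. The blind forecast of -38.0 kcal/mol for the reaction energy in electronic energy between the separate, relaxed molecules of the two sides at ωB97M-V/def2-TZVP//B3LYP-D3(BJ)/def2-SVP in the gas phase lies 11.0 kcal/mol over the calculated value. The path shows a -42.6 kcal/mol reaction energy at ωB97M-V/def2-TZVP//B3LYP-D3(BJ)/def2-SVP in the gas phase, in electronic energy, between the minima at the two ends of the path. The geometry's own level gives a -36.5 kcal/mol reaction energy at B3LYP-D3(BJ)/def2-SVP in the gas phase, in electronic energy, between the minima at the two ends of the path.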